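`[Au+:1]<-1(<-[C:4](C)#[C:5]1c1cccc(c1[NH2:2])-c1ccc([nH]1)C(NC)=O)<-[P:3](C)(C)c1ccccc1`

Next to the metal Au1 sit the phosphorus P3 on one side and the alkyne carbons C4 and C5 on the other. Here is the step: `[Au+:1]<-1(<-[C:4](C)#[C:5]1c1cccc(c1[NH2:2])-c1ccc([nH]1)C(NC)=O)<-[P:3](C)(C)c1ccccc1>>[Au:1](<-[P:3](c1ccccc1)(C)C)[C:5]1=[C:4](C)[NH2+:2]c2c1cccc2-c1[nH]c(cc1)C(NC)=O`. In the starting complex Au1 holds dimethylphenylphosphine. Behind both energies and geometries stands OrbMol v2, a neural network potential. Arrows in the drawing mark ligand atoms that lend electrons to the metal, and arrows from neighbouring carbons stand for one side-on hold. Away from the metal, C4 carries a methyl group, and C5 sits on a benzene ring. The neighbouring ring carbon holds the amino nitrogen N2, and the next carbon along holds a pyrrole ring with a methyl amide on it. The step is the closure of a five-membered ring by a neighbouring heteroatom on a gold-bound alkyne. As drawn, C4-N2 forms, and Au1-C4 breaks. The complex carries one positive charge in all, and the counterion was left out. This is a single step of the cycle, from a complex taken as formed. In the end form, Au1 holds C5 and P3, C5 and C4 are joined by a double bond, and N2 sits in the new ring as an ammonium centre, fused to the benzene ring. The pyrrole and its amide stay where they were, on the far side of N2.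

The drawing leaves the path open, and I had a few questions for it. How far has N2 come at the top, and how much of the contact between Au1 and C4 is left there? C4-N2 goes from 2.32 Å at the top to 1.51 Å at the finish. Au1-C4 reads 2.71 Å at the top, against 2.28 Å at the outset and 3.06 Å at the finish. OrbMol v2 aims to copy ωB97M-V with def2-TZVPD. Does C5 stay on the metal, and what happens to the alkyne? Au1-C5 goes from 2.32 Å through 2.11 Å at the top to 2.07 Å. At the outset C5-C4 is 1.23 Å, at the top 1.26 Å, at the finish 1.33 Å. How does the metal swing relative to the alkyne? The angle Au1-C5-C4 is 73° at the outset, 104° at the top and 127° at the finish. Does the phosphorus stay in place, and does the line through the metal stay straight? At the outset Au1-P3 is 2.29 Å, at the top 2.30 Å, at the finish 2.31 Å. The angle P3-Au1-C5 goes from 176° at the top to 179° at the finish.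

What does all this cost? Counting starts at the starting form, with gas-phase electronic energy, save where noted; electronic energies were corrected by a small network taught on similar steps at ωB97M-V/def2-TZVPD. The forward path needs a climb of 15.3 kcal/mol in electronic energy to the saddle point. One starting conformer underlies the barrier. The end lies 8.5 kcal/mol below the start in electronic energy. The end form faces a barrier of 23.8 kcal/mol in electronic energy for the way back. The electronic energies hold no zero-point energy. Thermal terms were taken from the uncorrected potential. Add those terms and the step carries 15.1 kcal/mol as the free energy of activation at 298 K and one atmosphere (Grimme's treatment of low modes). In free energy at 298 K, the end minus the start is -5.3 kcal/mol.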